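Student: How high is the barrier of this cycloaddition, and how much does the number depend on the level that is named with it?

Tutor: Start from the structures. The first molecule, `CC[C:9]#[N+:4][O-:6]`, is a chain of three reacting atoms: C9 carries an ethyl group and is triply bonded to N4, which bears the positive formal charge, and O6 at the end bears the negative one. The second molecule, `O=C1CC[CH:1]=[C:5]1Br`, is a five-membered carbon ring with a keto group. Its double bond lies between C1 and C5. C5 carries the bromine and sits next to the carbonyl carbon, while C1 carries a hydrogen and sits next to a methylene group.

Now read the product, `CC[C:9]1=[N:4][O:6][C@H:1]2CCC(=O)[C@@:5]12Br`. C9-C5 forms and O6-C1 forms, which gives two new bonds. In the drawing C9-N4 drops to a double bond and C5-C1 drops to a single bond. C5 ends up bonded to four non-hydrogen atoms, among them the bromine and the carbonyl carbon, and the two rings of the product share the bond between C1 and C5. At the saddle point the reacting atoms C9, N4, O6, C1 and C5 form a ring of five atoms.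

The geometries of the saddle point and of the minima on both sides were optimised at B3LYP-D3(BJ)/def2-SVP, and every other level is a single point on those geometries. Two questions are open. What barrier does each level assign to this step? And how large is the shift of each against the level of the geometries?

One convention comes ahead of any energy: what follows is electronic energy at B3LYP-D3(BJ)/def2-SVP in the gas phase wherever nothing else is named, with each barrier counted from the separated molecules. For the climb to the saddle point the calculation finds a 4.9 kcal/mol barrier in electronic energy above the separated molecules at B3LYP-D3(BJ)/def2-SVP in the gas phase.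

Take the other levels by name, one after another. On those geometries the next result is a 14.3 kcal/mol barrier in electronic energy above the separated molecules at B3LYP/6-31G(d)//B3LYP-D3(BJ)/def2-SVP in the gas phase. Then comes a 3.9 kcal/mol barrier in electronic energy above the separated molecules at B3LYP-D3(BJ)/6-31G(d)//B3LYP-D3(BJ)/def2-SVP in the gas phase. On the same geometries the molecules show an 8.9 kcal/mol barrier in electronic energy above the separated molecules at B3LYP-D3(BJ)/def2-TZVP//B3LYP-D3(BJ)/def2-SVP in the gas phase. Next stands a 12.6 kcal/mol barrier in electronic energy above the separated molecules at M06-2X/def2-TZVP//B3LYP-D3(BJ)/def2-SVP in the gas phase. The remaining level returns an 8.5 kcal/mol barrier in electronic energy above the separated molecules at PBE0-D3(BJ)/def2-TZVP//B3LYP-D3(BJ)/def2-SVP in the gas phase.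

Now the shifts, in the same order. Going from B3LYP-D3(BJ)/def2-SVP to B3LYP/6-31G(d)//B3LYP-D3(BJ)/def2-SVP, in electronic energy in the gas phase, raises the barrier, counted from the separated molecules, by 9.4 kcal/mol. Going from B3LYP-D3(BJ)/def2-SVP to B3LYP-D3(BJ)/6-31G(d)//B3LYP-D3(BJ)/def2-SVP, in electronic energy in the gas phase, moves the barrier, counted from the separated molecules, by 1.0 kcal/mol, which counts as about the same. Going from B3LYP-D3(BJ)/def2-SVP to B3LYP-D3(BJ)/def2-TZVP//B3LYP-D3(BJ)/def2-SVP, in electronic energy in the gas phase, raises the barrier, counted from the separated molecules, by 4.0 kcal/mol. Going from B3LYP-D3(BJ)/def2-SVP to M06-2X/def2-TZVP//B3LYP-D3(BJ)/def2-SVP, in electronic energy in the gas phase, raises the barrier, counted from the separated molecules, by 7.7 kcal/mol. Going from B3LYP-D3(BJ)/def2-SVP to PBE0-D3(BJ)/def2-TZVP//B3LYP-D3(BJ)/def2-SVP, in electronic energy in the gas phase, raises the barrier, counted from the separated molecules, by 3.6 kcal/mol.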